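`CC(C)[C:10]1=[C:2](Cl)[C:8](=[O:5])[C:3](=[O:9])[O:6]1>>CC(C)[C:10]([C:2](Cl)=[C:8]=[O:5])=[O:6].[C-:3]#[O+:9]`

`Cl[C:2]1=[C:10](Oc2ccccc2)[O:6][C:3](=[O:9])[C:8]1=[O:5]>>[O+:9]#[C-:3].Cl[C:2]([C:10](Oc1ccccc1)=[O:6])=[C:8]=[O:5]`

The pair shown is made of two reactions of a single class: from left to right as drawn, a loss of carbon monoxide from a furan-2,3-dione to an alpha-oxoketene each time.

One group separates the two structures: on C10 the isopropyl member carries an isopropyl group, and the phenoxy member carries a phenoxy group, bound to C10 through its own oxygen. The left-hand side of each reaction is a single molecule, a five-membered ring of C10, C2, C8, C3 and O6, with O5 as a carbonyl oxygen on C8 and O9 as a carbonyl oxygen on C3. The right-hand side is two molecules: carbon monoxide, made up of C3 and O9, and an open chain ending in the ketene unit of C2, C8 and O5. In that chain C10 is a ketone carbon in the isopropyl member and an ester carbon in the phenoxy member. The bond changes are the same in both reactions. O6-C3 breaks and C3-C8 breaks, and the ring is gone. O6-C10 rises to a double bond. C8-C2 rises to a double bond. C3-O9 rises to a triple bond. C2-C10 drops to a single bond. The changed group sits directly on an atom whose bonds change, on both sides of the arrow: on the left C10 is a ring carbon, and on the right it is the carbonyl carbon bearing O6.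

Both reaction energies are defined alike: the difference between the separate, relaxed molecules of the two sides, with the left-hand side subtracted; only the level changes; the reaction energies stay electronic and in the gas phase; lower means further towards the negative; at 1.0 kcal/mol or less apart, two reaction energies are too close to call; at neither level is a structure relaxed again: reactants and products stand as optimised at B3LYP-D3(BJ)/def2-SVP.

The reaction energies at B3LYP-D3(BJ)/def2-SVP are 25.3 kcal/mol (the isopropyl member) and 13.4 kcal/mol (the phenoxy member): a difference of 11.9 kcal/mol, and the phenoxy member lies lower.

The isopropyl member has a reaction energy of 19.7 kcal/mol at B3LYP-D3(BJ)/def2-TZVP, the phenoxy member one of 7.5 kcal/mol; the two differ by 12.2 kcal/mol, with the phenoxy member the lower.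

On paper, the phenoxy member's reaction forwards and the isopropyl member's backwards add up to an exchange, whose energy is the phenoxy member's reaction energy less the isopropyl member's.

As the level changes, the isopropyl member's reaction energy shifts by -5.6 kcal/mol, the phenoxy member's by -5.9 kcal/mol; with its sign, the difference is -11.9 kcal/mol before and -12.2 kcal/mol after the change, 0.3 kcal/mol apart.

The count for this class covers 345 pairs built from 238 reactions: signs aside, the median is 6.5 kcal/mol for a reaction energy's shift and 0.3 kcal/mol for a difference's change, and 0.7 kcal/mol bounds the change in eight pairs out of ten; a lower member is named at B3LYP-D3(BJ)/def2-SVP in 200 pairs; at B3LYP-D3(BJ)/def2-TZVP that member stays lower in 190, gives way in none, and the call is too close in 10; that count includes this pair.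

On a further pair from this class, no correction is applied: the difference at B3LYP-D3(BJ)/def2-SVP is taken over at B3LYP-D3(BJ)/def2-TZVP, and eight times out of ten that misses by 0.7 kcal/mol or less; in 190 of the 200 ranked pairs the lower member stays the same; one reaction energy alone shifts by 6.5 kcal/mol in the median, at least double the 0.3 kcal/mol of a difference; agreement between the two settings is counted; the accuracy of either level is a separate matter.

Carried over unchanged, this pair's difference would be off by 0.3 kcal/mol, within the 0.7 kcal/mol allowed; the ranking is the same both times: the phenoxy member lies lower at B3LYP-D3(BJ)/def2-SVP and at B3LYP-D3(BJ)/def2-TZVP.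

How often such an estimate holds was counted on some computed cases of the class; for further cases it may hold less often.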